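In `CC(=O)[CH:7]=[N+:1]=[N-:4].C[C:8](C=O)=[CH2:6]>>CC(=O)[C@@H:7]1[N:1]=[N:4][CH2:6][C@:8]1(C)C=O`, the bonds that have to be made are C7-C8 and N4-C6, and no atom pair loses its bond outright.

As drawn, from left to right, this step is a 1,3-dipolar cycloaddition of a diazo compound to an alkene.

The left side holds two molecules. Diazoacetone carries one hydrogen and an acetyl group at C7. C7 is doubly bonded to N1, which bears a formal positive charge and is doubly bonded in turn to N4, which bears a formal negative charge. Methacrolein has a terminal methylene carbon, C6, doubly bonded to C8, and C8 bears a methyl group and a formyl group. The right side holds one neutral molecule, a pyrazoline whose five-membered ring runs through C7, N1, N4, C6 and C8. C7-C8 forms between the diazo carbon and the substituted alkene carbon, and N4-C6 closes the ring between the terminal nitrogen and the methylene end. C7-N1 drops to a single bond, and C8-C6 drops to a single bond. In the product, C8 is bonded to four carbon atoms, and C7 to two carbons, one nitrogen and one hydrogen. C7 and C8 are both stereocentres as drawn.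

Each reaction energy is taken between the separate, relaxed molecules of the two sides; only the level of the energy changes: the geometries are those of B3LYP-D3(BJ)/def2-SVP; the comparison is of electronic energies in the gas phase. The reaction energy of this step is -19.7 kcal/mol at B3LYP-D3(BJ)/def2-SVP, -13.8 kcal/mol at B3LYP-D3(BJ)/def2-TZVP, a shift of +5.9 kcal/mol. Over 719 counted steps of this class, the shift has a median of +4.7 kcal/mol, eight of ten from +3.8 kcal/mol to +6.3 kcal/mol; among those counted, this step lies inside that span. With a further step of this class in hand, add 4.7 kcal/mol to the value at B3LYP-D3(BJ)/def2-SVP, and the result estimates its reaction energy at B3LYP-D3(BJ)/def2-TZVP; the margin is 1.6 kcal/mol (how far the span above reaches from its median); the margin tells how well the one level can stand in for the other in this class, not how accurate either is. For this step the rule yields -19.7 kcal/mol plus 4.7 kcal/mol, that is -15.0 kcal/mol, against -13.8 kcal/mol at B3LYP-D3(BJ)/def2-TZVP; 1.2 kcal/mol apart, inside the margin. On the same geometries the more reliable ωB97M-V/def2-TZVP gives this step a reaction energy of -26.0 kcal/mol.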